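Note to self, start with what hangs on the reacting atoms as drawn: `CC(C)[C:3]1=[CH:8][C@H:5](C)[O:6][C:9](=O)[CH2:2]1>>CC(C)[C:3](/[CH:8]=[CH:5]/C)=[CH2:2].O=[C:9]=[O:6]`. The step drawn here, read from left to right, is a retro-hetero-Diels-Alder loss of carbon dioxide from a 3,6-dihydro-2-pyranone to a diene.

The isopropyl group sits on C3, one end of the ring's carbon-carbon double bond, C3-C8. C8, the other end, carries one hydrogen and nothing else beyond the ring. C5 bears a methyl group and one hydrogen, is a stereocentre as drawn, and is the carbon joined to the ring oxygen O6. C2 is a methylene, with two hydrogens, bonded to both C3 and the carbonyl carbon C9. C9 holds the carbonyl oxygen, which has no label, and O6, and these make up the ester group. The ring has six atoms, running C2, C3, C8, C5, O6, C9 and back to C2.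

Two bonds break, both in the ring: C2-C9 and C5-O6. These two cuts divide the ring into two fragments, C9 with its two oxygens and the four-carbon chain C2, C3, C8, C5. No bond forms between atoms that were apart in the reactant. C3-C8 drops to a single bond. C2-C3 rises to a double bond, C8-C5 rises to a double bond, and O6-C9 rises to a double bond.

The ring is gone, and two molecules stand in its place. One is carbon dioxide, with C9 bearing two double-bonded oxygens. The other is an open-chain diene: C2 is now a methylene end, and C5 is no longer a stereocentre. The new C8-C5 double bond is drawn trans, between C3 and the methyl group.

Barriers from the reactant at its lowest located minimum, in electronic energy, in the gas phase, on geometries optimised at B3LYP-D3(BJ)/def2-SVP. 39.9 kcal/mol at M06-2X/def2-TZVP, 38.7 kcal/mol at ωB97M-V/def2-TZVP: this step's barrier moves by -1.2 kcal/mol between the two. In its class, 476 steps computed alike, the same change comes to -1.4 kcal/mol in the median and to between -1.8 kcal/mol and -0.9 kcal/mol in eight of ten: this step lies inside that span. For a next step of this class computed alike: add the class's median to the barrier at M06-2X/def2-TZVP and allow for 0.5 kcal/mol: so near the sum came to the barrier at ωB97M-V/def2-TZVP in eight of ten or more of these steps. This step's own sum, 38.5 kcal/mol, misses its barrier at ωB97M-V/def2-TZVP by 0.2 kcal/mol: within the allowance.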